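On seeing `[H]/N=[C:2]1\[C:4](=C)[CH:9]1[O:6]C` beside `[H]/N=[C:2](/[O:6]C)[CH:9]=[C:4]=C`, the forecaster thought of a three-membered ring that opens while a methoxy group shifts to the neighbouring carbon. The drawn structures say what must happen. C2, C4 and C9 make up the ring; C2 carries the imine nitrogen, C4 the exocyclic methylene group, and C9 the methoxy oxygen O6. In the open chain O6 stands on C2, and C9 is joined to C4 by a double bond that continues into the methylene carbon as an allene.

Which bonds are involved? C2-C4 breaks and C9-O6 breaks, while C2-O6 forms. The reacting atoms C2, C4, C9 and O6 close a ring of four atoms at the saddle point.

How would the passage look? The forecaster pictured the oxygen bridging between C9 and C2 while the ring bond was already stretched. It reasoned that the opening of the ring should run in front of the migration, so that C2-C4 should be stretched beyond C9-O6 at the top. The forecaster judged both breaking bonds and the new bond to be about midway in their change, and it concluded that the transition state would be central.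

How high would the climb be? The forecaster argued that the opening of the small ring, the new allene and the conjugation of the oxygen with the imine double bond should push the reaction forward. It thought that the imine nitrogen would make C2 ready to receive the oxygen as the ring bond loosens. The forecaster reasoned that cutting a carbon-oxygen bond and a ring bond in one motion should still be demanding, and that the barrier should stand above that of a plain ring opening.

Now the geometry from the calculation, beginning with the ring bond. The optimised reactant has a C2-C4 distance of 1.44 Å at the reactant end of the path, and the saddle point has a C2-C4 distance of 2.25 Å at the transition state. The forecast of 2.05 Å for C2-C4 is 0.20 Å shorter than the calculated value.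

The bond from C9 to the oxygen is the next to ask about. It starts from a C9-O6 distance of 1.39 Å at the reactant end of the path, and at the top of the path the structure shows a C9-O6 distance of 1.78 Å at the transition state. On this length, the forecast of 1.90 Å for C9-O6 is 0.12 Å longer than the calculated value and counts as a hit.

Where is the oxygen with respect to its new partner? The saddle point has a C2-O6 distance of 2.28 Å, against a C2-O6 distance of 1.35 Å at the product end of the path.

How far has each bond come? A word on the measures: the bond orders are of Wiberg's kind, in the IAO basis and the charges are IAO charges, at B3LYP-D3(BJ)/def2-SVP. For the ring bond, C2-C4 has covered 85% of the way to its product bond order at the transition state. For the departing oxygen, C9-O6 has covered 58% of the way to its product bond order, and for the new bond, C2-O6 has covered 11% of the way to its product bond order. C2-C4 has thus come further, and C2-O6 less far, than the forecaster's guess of about midway. One bond within the former ring that stays is C9-C4 with a bond order of 1.37. The course of the motion is simple to state: the path runs in one stage, and along the path C2-O6 lags behind C2-C4.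

What do the charges say of the bridging oxygen and the carbon it heads for? The oxygen goes from O6 with a charge of -0.36 e at the reactant end of the path to O6 with a charge of -0.53 e at the transition state. The imine carbon goes from C2 with a charge of 0.13 e at the reactant end of the path to C2 with a charge of 0.37 e at the transition state.

Where on the path does the saddle point stand? Over the set, on average the three forming and breaking bonds stand at 52% of their change in bond order. As to its position, the blind forecast that the transition state would be central holds: the transition state is central.

There remain the energies, and their convention comes with them: unless something else is named, an energy here is an electronic energy at ωB97M-V/def2-TZVP on geometries from B3LYP-D3(BJ)/def2-SVP in the gas phase, and a barrier is counted from the minimum at the reactant end of the path. Between reactant and open-chain product the calculation finds a -27.5 kcal/mol reaction energy in electronic energy between the minima at the two ends of the path at ωB97M-V/def2-TZVP//B3LYP-D3(BJ)/def2-SVP in the gas phase. Two other functionals were tried on the same geometries. One yields a 61.7 kcal/mol barrier in electronic energy above the minimum at the reactant end of the path at B3LYP-D3(BJ)/def2-SVP in the gas phase. The other yields a 66.6 kcal/mol barrier in electronic energy above the minimum at the reactant end of the path at M06-2X/def2-TZVP//B3LYP-D3(BJ)/def2-SVP in the gas phase. The reference value is a 64.2 kcal/mol barrier in electronic energy above the minimum at the reactant end of the path at ωB97M-V/def2-TZVP//B3LYP-D3(BJ)/def2-SVP in the gas phase. For the height of the climb, the blind forecast of 38.0 kcal/mol for the barrier in electronic energy above the minimum at the reactant end of the path at ωB97M-V/def2-TZVP//B3LYP-D3(BJ)/def2-SVP in the gas phase lies 26.2 kcal/mol under the calculated value.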